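`CC(C)c1ccc([N:3]2[CH2:1][C:7]2(C#N)C#N)cc1`

Which bonds change in this step, between which atoms, and what barrier does the calculation give for it? Two cyano groups sit on C7, and a benzene ring carrying an isopropyl group para to the nitrogen sits on N3, in the reaction as drawn: `CC(C)c1ccc([N:3]2[CH2:1][C:7]2(C#N)C#N)cc1>>CC(C)c1ccc([N+:3](=[CH2:1])[C-:7](C#N)C#N)cc1`. The step drawn here, read from left to right, is a ring opening of an aziridine to an azomethine ylide.

The reactant holds a three-membered ring of one nitrogen and two carbons. Its members are N3, C1 and C7. C1 is a methylene carbon, with two hydrogens and no other substituent. C7 bears no hydrogen: its four bonds go to N3, to C1 and to the two cyano carbons. N3 has three single bonds, to C1, to C7 and to the benzene ring, and it carries no hydrogen and no formal charge. The molecule as a whole is neutral.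

One bond breaks in the step: C7-C1 is lost, and the three-membered ring is gone. No bond forms between atoms that were unconnected in the reactant. N3-C1 rises to a double bond. The product is an open chain running from C1 through N3 to C7. C1 is now a methylene end, N3 bears a formal positive charge and C7 a formal negative charge, and the two charges cancel. The cyano groups, the benzene ring and its isopropyl group keep their bonds as drawn.

Counted from the reactant at its lowest located minimum: electronic energies, gas phase, geometries from B3LYP-D3(BJ)/def2-SVP throughout. Between B3LYP-D3(BJ)/def2-SVP and ωB97M-V/def2-TZVP this step's barrier moves by +8.0 kcal/mol: from 24.1 kcal/mol to 32.1 kcal/mol. The 57 steps of its class computed alike show +8.1 kcal/mol in the median for that change, eight of ten between +7.3 kcal/mol and +8.3 kcal/mol: this step lies inside that span. Add the class's median to a barrier at B3LYP-D3(BJ)/def2-SVP: in eight of ten or more of these steps the sum lay within 0.8 kcal/mol of the barrier at ωB97M-V/def2-TZVP; on a next step of the class allow for as much. Held against this step: the sum, 32.2 kcal/mol, lies 0.1 kcal/mol from the barrier at ωB97M-V/def2-TZVP, 32.1 kcal/mol: inside the allowance.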